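`CC[C:4]#[N+:5][O-:8].CC(=O)[C:7](C)=[CH2:1]`

What does exchanging the acetyl group on C7 for a methoxymethyl group do to the barrier of this cycloaddition, and what differs at its transition state?

The acetyl member is drawn as `CC[C:4]#[N+:5][O-:8].CC(=O)[C:7](C)=[CH2:1]>>CC[C:4]1=[N:5][O:8][C@@:7](C)(C(C)=O)[CH2:1]1`, and the methoxymethyl member has the alkene `[CH2:1]=[C:7](C)COC` in its place. The nitrile oxide `CC[C:4]#[N+:5][O-:8]` is the same in both: its carbon C4 carries an ethyl group, and its oxygen O8 sits on N5. In each alkene C1 is a bare methylene end, while C7 carries a methyl group and the group that varies. C4-C1 forms and O8-C7 forms, so a five-membered ring closes. The varied group therefore stands directly on an atom that gains a bond. In the acetyl member a carbonyl carbon is bonded to C7; in the methoxymethyl member a saturated carbon stands there, and the ether oxygen is bonded to that carbon.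

From the structures the forecaster reasoned that the acetyl carbonyl would pull electron density out of the double bond and lower its empty orbital. It reasoned that the saturated carbon would insulate the double bond from the ether oxygen. The forecaster concluded that the acetyl member would have the lower barrier and that the gap would be the usual one for turning an alkyl alkene into an activated one.

Unless something else is named, an energy here is an electronic energy at ωB97M-V/def2-TZVP on geometries from B3LYP-D3(BJ)/def2-SVP in the gas phase and a barrier is counted from the separated molecules. On the order of the two members, the blind forecast that the acetyl member would have the lower barrier holds: the barrier in electronic energy above the separated molecules at ωB97M-V/def2-TZVP//B3LYP-D3(BJ)/def2-SVP in the gas phase for the acetyl member, 10.3 kcal/mol, is lower than that for the methoxymethyl member, 13.1 kcal/mol. In the calculation the barrier in electronic energy above the separated molecules at ωB97M-V/def2-TZVP//B3LYP-D3(BJ)/def2-SVP in the gas phase of the methoxymethyl member lies 2.8 kcal/mol above that of the acetyl member. The blind forecast of 3.0 kcal/mol for the gap by which the acetyl member would lie below the other, both barriers taken in electronic energy above the separated molecules at ωB97M-V/def2-TZVP//B3LYP-D3(BJ)/def2-SVP in the gas phase, came out 0.2 kcal/mol too large, which counts as a hit. The barrier in electronic energy above the separated molecules at B3LYP-D3(BJ)/def2-SVP in the gas phase for the acetyl member, 5.1 kcal/mol, is lower than that for the methoxymethyl member, 8.4 kcal/mol.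

The remaining questions concern the transition states; by bond order is meant the Wiberg bond order in the IAO basis, by charge the IAO charge, at B3LYP-D3(BJ)/def2-SVP. The varied group stands on C7. The bond to ask about next is O8-C7. O8-C7 at the transition state of the acetyl member, 2.46 Å, is longer than that bond at the transition state of the methoxymethyl member, 2.39 Å. At the methylene end, C4-C1 at the transition state of the methoxymethyl member, 2.20 Å, is longer than that bond at the transition state of the acetyl member, 2.16 Å. The transition state is early in both members.

The acetyl member ends in `CCC1=NO[C@@](C)(C(C)=O)C1` and the methoxymethyl member in `CCC1=NO[C@](C)(COC)C1`. The reaction energy in electronic energy between the separate, relaxed molecules of the two sides at ωB97M-V/def2-TZVP//B3LYP-D3(BJ)/def2-SVP in the gas phase for the methoxymethyl member, -52.3 kcal/mol, is lower than that for the acetyl member, -50.4 kcal/mol.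

Now the charges on the reacting atoms. On C7, where the group sits, the charge on C7 at the transition state of the acetyl member, -0.01 e, is more negative than that at the transition state of the methoxymethyl member, 0.05 e. On the nitrile oxide side, the two members are about the same in the charge on C4 and the charge on O8, all at the transition state. At the methylene end, the charge on C1 at the transition state of the acetyl member, -0.28 e, is more positive than that at the transition state of the methoxymethyl member, -0.32 e. Does the charge on C1 go along with the barrier in this pair?

In this pair the lower barrier in electronic energy above the separated molecules at ωB97M-V/def2-TZVP//B3LYP-D3(BJ)/def2-SVP in the gas phase goes with the less negative charge on C1 at the transition state.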